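Reading the groups off the drawing, `[CH2:3]=[NH+:6][CH2-:1].CC(=O)OCC[C:8]#[CH:7]>>CC(=O)OCC[C:8]1=[CH:7][CH2:3][NH:6][CH2:1]1`: C8 carries a chain of two methylene carbons that ends at the oxygen of an acetate ester, and C7 carries one hydrogen. That makes the second molecule an acetate ester of a four-carbon chain, with the triple bond C7-C8 at the chain's end. The first molecule is a bare three-atom chain with no substituent on any of its heavy atoms: C3 is a methylene carbon double-bonded to N6, N6 bears one hydrogen and the positive charge, and C1 is a methylene carbon with the negative charge, singly bonded to N6. In this step C3-C7 forms and C1-C8 forms, joining the two ends of the three-atom chain to the two carbons of the triple bond. C3-N6 drops to a single bond, and C7-C8 drops to a double bond. No bond breaks outright as drawn. The product has a new five-membered ring of four carbons and one nitrogen. In that ring C8 bears the ester chain, C7 bears its hydrogen, N6 is a neutral amine nitrogen, and C1 and C3 are ring methylenes.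

This reaction's class has a card (the numbers of one class's reactions, counted together), which rests on 39 reactions of our own computing; each is, as drawn, a 1,3-dipolar cycloaddition of an azomethine ylide to an alkyne; these reactions all pair an azomethine ylide with a terminal alkyne; for each the path counted is the one that bonds the substituted carbon of the alkyne to an unsubstituted carbon end of the dipole; each holds 7 to 11 non-hydrogen atoms in all. The setting: electronic energy, ωB97M-V/def2-TZVP//B3LYP-D3(BJ)/def2-SVP, the gas phase; a barrier is measured from the separated molecules. The barriers on the card centre on a median of -0.1 kcal/mol and, for eight of ten, stay between -2.4 kcal/mol and 1.9 kcal/mol; a minus sign means a saddle point that lies below the separated molecules. For a member left out, the estimate by the others' median lies 1.7 kcal/mol from its calculated barrier on the mean; it comes within two kcal/mol for 69% of the members. The other members' median gives this reaction -0.2 kcal/mol. Computed, this reaction's barrier comes to 1.6 kcal/mol. This barrier lies inside the span in which eight of ten of the card's barriers lie. The estimate stands 1.8 kcal/mol too low, which is about as large as the 1.7 kcal/mol that the card errs by on the mean. Of the two forming bonds the card counts, in each reaction, the shorter and the longer; at the saddle point, the card has the shorter forming bond (C1-C8 here) between 2.39 Å and 2.53 Å in eight of ten reactions and estimates 2.51 Å; calculated: 2.51 Å; the card has the longer forming bond (C3-C7 here) between 2.51 Å and 2.66 Å in eight of ten reactions and estimates 2.55 Å; calculated: 2.52 Å.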